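`c1ccc([C:4]([NH:5][c:2]2[c:3](-c3c(Cl)cccc3Cl)cc3cnc(C)nc3n2)=[O:6])[n:1]c1`

Two aromatic rings, a pyrimidine and a pyridine, share one edge to form the fused core of this case, and a methyl group sits on the pyrimidine carbon between its two nitrogens. On the pyridine half, C3 carries a phenyl ring through a single bond, with chlorine on both carbons beside that joint, and the adjacent C2 carries the amide nitrogen N5. Beyond N5 lies the carbonyl carbon C4, which bears O6 and a second pyridine ring, attached at the carbon next to its nitrogen N1. The whole molecule is `c1ccc([C:4]([NH:5][c:2]2[c:3](-c3c(Cl)cccc3Cl)cc3cnc(C)nc3n2)=[O:6])[n:1]c1`. No bond forms or breaks: this is a rotation around the carbon-nitrogen bond in an N-aryl amide. The moving part is C4-N5, with H5 and C2 on the N5 end, and O6 and the pyridine ring on the C4 end. OrbMol v2 (a neural network potential) yielded geometries and energies. The drawing fixes these connections and leaves the shape open, and several questions follow from it. Which group on N5 faces O6 at each end of the motion? In the starting form C2 stands on the side of O6, and in the final form H5 does. The dihedral angle O6-C4-N5-H5 reads 116° at the top of the barrier, against about 175° in the starting form and about 15° in the final form. The torsion O6-C4-N5-C2 is about 0° in the starting form, -111° at the top of the barrier and about -155° in the final form. What happens to the bond about which the amide turns? C4-N5 goes from 1.38 Å through 1.45 Å at the top of the barrier to 1.39 Å. Does the carbonyl bond respond as well? C4-O6 runs from 1.20 Å in the starting form to 1.19 Å at the top of the barrier and to 1.21 Å in the final form. Does N5 keep its shape throughout the motion? In the starting form the total of the bond angles around N5 is 360°, at the top of the barrier about 340°, in the final form 359°. At the top of the barrier both groups on N5 lean away from O6, one on each face of the carbonyl plane. Where does H5 go relative to the pyridine nitrogen? In the starting form the distance H5···N1 is 2.1 Å, at the top of the barrier 2.6 Å, in the final form 3.8 Å. Does the fused core hold still while the amide turns? The group joined through C2-N5 turns as well. The tilt about C2-N5, counted from flat, moves from about 20° through about 20° at the top of the barrier to about 15°. OrbMol v2 approximates ωB97M-V in def2-TZVPD. What does the motion cost, and does the final form end above the starting one? The scale is gas-phase electronic energy, from the starting minimum. The path requires a climb of 10.1 kcal/mol to the saddle point. The path was followed from a single initial conformer. The step ends 2.8 kcal/mol above its start. Its counterpart is 7.3 kcal/mol for the reverse step. Just one of the two ways over the top was computed.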